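In the reactant `[H]/N=C([C:5](O)=[O:1])/[CH:8]=[CH:3]/[NH2:9]` the carboxylic acid carbon C5 carries a hydroxyl group and the carbonyl oxygen O1, and it is attached to an imine carbon. That same imine carbon is attached to C8, which is doubly bonded to C3, and C3 bears the amino nitrogen N9 with the hydrogen H9. The product `[H]/N=C1\[C:5](O)([OH:1])[CH:8]1/[CH:3]=[N:9]/[H]` holds a three-membered carbon ring made of C5, C8 and the imine carbon, and C5 now carries two hydroxyl groups. Reading one drawing against the other gives the bond changes. C5-C8 forms, and this new bond closes the small ring. O1-H9 forms while N9-H9 breaks, so the hydrogen passes from nitrogen to oxygen. C5-O1 drops to a single bond, C8-C3 drops to a single bond, and N9-C3 rises to a double bond. At the saddle point the reacting atoms form a ring of six atoms.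

How high is the barrier for a step that changes six bonds, and how does the number move when the energies are taken again at other levels on the same optimised structures? On conventions, what follows is electronic energy at B3LYP-D3(BJ)/def2-SVP in the gas phase wherever nothing else is named, with each barrier counted from the minimum at the reactant end of the path. For the step as optimised, the calculation gives a 75.5 kcal/mol barrier in electronic energy above the minimum at the reactant end of the path at B3LYP-D3(BJ)/def2-SVP in the gas phase. The product side of the path enters with a reaction energy in electronic energy between the minima at the two ends of the path at B3LYP-D3(BJ)/def2-SVP in the gas phase that comes to 55.4 kcal/mol.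

The levels can be taken in the order of their names, beginning with the one that keeps the basis set of the optimisation. Here the calculation gives a 76.9 kcal/mol barrier in electronic energy above the minimum at the reactant end of the path at B3LYP/def2-SVP//B3LYP-D3(BJ)/def2-SVP in the gas phase, and set against B3LYP-D3(BJ)/def2-SVP, B3LYP/def2-SVP//B3LYP-D3(BJ)/def2-SVP raises the barrier, counted from the minimum at the reactant end of the path, by 1.4 kcal/mol, both in electronic energy in the gas phase. The corresponding single points yield a reaction energy in electronic energy between the minima at the two ends of the path at B3LYP/def2-SVP//B3LYP-D3(BJ)/def2-SVP in the gas phase that comes to 56.0 kcal/mol.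

Two further levels remain. For the first of them the calculation gives a 75.2 kcal/mol barrier in electronic energy above the minimum at the reactant end of the path at M06-2X/def2-TZVP//B3LYP-D3(BJ)/def2-SVP in the gas phase. As for the shift, set against B3LYP-D3(BJ)/def2-SVP, M06-2X/def2-TZVP//B3LYP-D3(BJ)/def2-SVP moves the barrier, counted from the minimum at the reactant end of the path, by 0.3 kcal/mol, which counts as about the same, both in electronic energy in the gas phase. The same single points yield a reaction energy in electronic energy between the minima at the two ends of the path at M06-2X/def2-TZVP//B3LYP-D3(BJ)/def2-SVP in the gas phase that comes to 51.4 kcal/mol.

For the other level the calculation gives a 76.2 kcal/mol barrier in electronic energy above the minimum at the reactant end of the path at ωB97M-V/def2-TZVP//B3LYP-D3(BJ)/def2-SVP in the gas phase, along with a reaction energy in electronic energy between the minima at the two ends of the path at ωB97M-V/def2-TZVP//B3LYP-D3(BJ)/def2-SVP in the gas phase that comes to 52.3 kcal/mol. As for the shift, set against B3LYP-D3(BJ)/def2-SVP, ωB97M-V/def2-TZVP//B3LYP-D3(BJ)/def2-SVP moves the barrier, counted from the minimum at the reactant end of the path, by 0.6 kcal/mol, which counts as about the same, both in electronic energy in the gas phase.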